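I start with the two rings as drawn: `C[C@@H:1]1[N:8]=[N:9][CH2:7][CH:3]=[C:4]1C1CC1` and `C[C@@H:1]1[N:8]=[N:9][CH2:7][CH:3]=[C:4]1Cl`. Each is a six-membered ring of C1, N8, N9, C7, C3 and C4. C1 carries a methyl group and is bonded to N8. N8 is double-bonded to N9, and N9 is bonded to C7, a methylene carbon. C7 is joined to C3, and C3 is double-bonded to C4. One thing differs: the group on C4. In one member it is cyclopropyl, in the other chloro.

I write the step down: `C[C@@H:1]1[N:8]=[N:9][CH2:7][CH:3]=[C:4]1C1CC1>>C/[CH:1]=[C:4](\C1CC1)[CH:3]=[CH2:7].[N:8]#[N:9]`. Two bonds break, C1-N8 and C7-N9, and dinitrogen leaves. C1-C4 rises to a double bond. C3-C7 rises to a double bond. C4-C3 drops to a single bond. N8-N9 rises to a triple bond. C4 holds neither breaking bond, but it stands right next to C1, and C1 holds one of them.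

What should the group on C4 do? The forecaster reasoned that the cyclopropyl group would conjugate with the growing diene through its bent ring bonds. It expected that help to be greater at the transition state than in the isolated ring double bond of the reactant. It thought the chloro group would pull inductively on the carbon skeleton and would give the transition state little extra help. The forecaster expected the cyclopropyl member to have the lower barrier and named a size for the gap.

Barriers are counted from the reactant at its lowest located minimum; unless something else is named they are given in electronic energy, in the gas phase, at ωB97M-V/def2-TZVP//B3LYP-D3(BJ)/def2-SVP. The blind forecast that the cyclopropyl member would have the lower barrier does not hold: the barrier in electronic energy above the reactant at its lowest located minimum at ωB97M-V/def2-TZVP//B3LYP-D3(BJ)/def2-SVP in the gas phase for the chloro member, 11.1 kcal/mol, is lower than that for the cyclopropyl member, 12.9 kcal/mol. As for the size of the gap, the blind forecast of 1.5 kcal/mol for the gap by which the cyclopropyl member would lie below the other, both barriers taken in electronic energy above the reactant at its lowest located minimum at ωB97M-V/def2-TZVP//B3LYP-D3(BJ)/def2-SVP in the gas phase, came out 3.3 kcal/mol too large. In the calculation, the barrier in electronic energy above the reactant at its lowest located minimum at ωB97M-V/def2-TZVP//B3LYP-D3(BJ)/def2-SVP in the gas phase of the cyclopropyl member lies 1.8 kcal/mol above that of the chloro member.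

Now I look at each transition state. By bond order is meant the Wiberg bond order in the IAO basis, by charge the IAO charge, at B3LYP-D3(BJ)/def2-SVP. On the position along the path, the transition state is early in both members.

The group sits next to C1. The bond to ask about next is C1-N8. The charges on the reacting atoms come with it. The two members are about the same in the C1-N8 distance, the charge on C1, the charge on C7, the charge on N9 and the charge on N8, all at the transition state.

Then I turn to C7-N9, at the other end of the leaving nitrogen unit. I read each member on its own, with both bonds in view. I take the cyclopropyl member: C1-N8 at the transition state of the cyclopropyl member, 1.85 Å, and C7-N9, 1.82 Å, are about the same. How evenly do the two bonds go there? At the transition state of the cyclopropyl member, C1-N8 and C7-N9 are about equally far along.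

Now the chloro member: C7-N9 at the transition state of the chloro member, 1.79 Å, is shorter than C1-N8, 1.86 Å. Its two bonds get the same question. C1-N8 and C7-N9 are about equally far along at the transition state of the chloro member.

Where does the step end? The reaction energy in electronic energy between the separate, relaxed molecules of the two sides at ωB97M-V/def2-TZVP//B3LYP-D3(BJ)/def2-SVP in the gas phase for the cyclopropyl member, -34.5 kcal/mol, is higher than that for the chloro member, -38.3 kcal/mol.

One more pair of barriers remains. The barrier in electronic energy above the reactant at its lowest located minimum at B3LYP-D3(BJ)/def2-SVP in the gas phase for the chloro member, 8.3 kcal/mol, is lower than that for the cyclopropyl member, 9.8 kcal/mol.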